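In `Brc1ccc([N+:5]([CH-:6][CH:2]=[CH2:7])=[CH2:4])cc1>>Brc1ccc([N:5]2[CH:6]=[CH:2][CH2:7][CH2:4]2)cc1`, N5 carries the formal positive charge and three substituents: an aryl ring with bromine para to the nitrogen, the methylene end C4 joined by a double bond, and C6. C6 bears the formal negative charge and one hydrogen, and it links N5 to a vinyl group made up of C2 and the terminal methylene C7. The two carbons that must meet are therefore C4 and C7, both methylene ends. The bromophenyl group sits on N5, next to C4, and C7 has no substituent beyond its link to C2.

As drawn, from left to right, this step is a 1,5-electrocyclisation of a C-vinyl azomethine ylide.

As drawn, one new bond forms, C4-C7, and none breaks. The product is a ring of five atoms, one of them nitrogen. In the same step N5-C4 drops to a single bond, C2-C7 drops to a single bond, and C6-C2 rises to a double bond. The formal charges on N5 and C6 are gone from the drawn product.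

This leaves three questions. How far apart are the two methylene carbons at the saddle point? How far has the new bond come there, and where do the bonds of the chain stand? And what happens to the charge on the two closing carbons, which carry neither formal charge as drawn?

The optimised saddle point has C4-C7 measuring 2.49 Å at the transition state, and the new ring has C4-C7 measuring 1.55 Å at the product end of the path. For the extent of bonding, by bond order is meant the Wiberg bond order in the IAO basis, by charge the IAO charge, at B3LYP-D3(BJ)/def2-SVP. The calculation finds C4-C7 with a bond order of 0.44 at the transition state, and C4-C7 has made 31% of its change in bond order. Along the chain, the same structure has N5-C4 with a bond order of 1.26, C6-C2 with a bond order of 1.50 and C2-C7 with a bond order of 1.46.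

On the closing carbons, the calculation assigns a charge of -0.33 e on C4 at the reactant end of the path and a charge of -0.28 e on C4 at the transition state. The vinyl terminus carries a charge of -0.35 e on C7 at the reactant end of the path and a charge of -0.33 e on C7 at the transition state.

Where does this structure lie between reactant and product? The saddle point is early, and the path has a single stage.

How high is the climb, and where does the step end? What follows is electronic energy at ωB97M-V/def2-TZVP on geometries from B3LYP-D3(BJ)/def2-SVP in the gas phase wherever nothing else is named, with each barrier counted from the minimum at the reactant end of the path. The calculation gives a barrier in electronic energy above the minimum at the reactant end of the path at ωB97M-V/def2-TZVP//B3LYP-D3(BJ)/def2-SVP in the gas phase that comes to 8.0 kcal/mol. The step ends with a -48.6 kcal/mol reaction energy in electronic energy between the minima at the two ends of the path at ωB97M-V/def2-TZVP//B3LYP-D3(BJ)/def2-SVP in the gas phase.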